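`C/[C:7](=[N:4]/[OH:9])[C:5](N)=O`

A: C5-C7 breaks, and that is where I begin. In `C/[C:7](=[N:4]/[OH:9])[C:5](N)=O` this carbon-carbon bond ties the amide carbon C5 to C7, the carbon of the carbon-nitrogen double bond. C7 also bears a methyl group. N4, its doubly bonded neighbour, bears the hydroxyl oxygen O9. With the labels written in, the molecule is `C/[C:7](=[N:4]/[OH:9])[C:5](N)=O`.

B: Besides C7, C5 has an amino group and a carbonyl oxygen. What does it get for the bond that it gives up?

A: An oxygen. In step 1 C5-O9 forms and C5-C7 and O9-N4 break. In the reactant O9 is bonded to N4 and C5 to C7. On the product side O9 is bonded to C5.

B: Which atoms make up the reacting ring?

A: C5, C7, N4 and O9. At the saddle point the reacting atoms form a ring of four atoms.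

B: Two bonds break and one forms. What stands on the product side?

A: Two molecules, `C[C:7]#[N:4]` and `N[C:5](=O)[OH:9]`. Acetonitrile holds the methyl group, C7 and N4, and these two atoms are drawn with a triple bond where the reactant had a double bond. Carbamic acid holds C5 with its amino group, its carbonyl oxygen and the hydroxyl group of O9. Labelled, they are `C[C:7]#[N:4]` and `N[C:5](=O)[OH:9]`.

B: How far has each of the three bonds come at the saddle point?

A: The measure comes before the numbers: the bond orders are of Wiberg's kind, in the IAO basis and the charges are IAO charges, at B3LYP-D3(BJ)/def2-SVP on the data set's geometries. By that measure the saddle point shows C5-O9 with a bond order of 0.53 at the saddle point of step 1, C5-C7 with a bond order of 0.63 and O9-N4 with a bond order of 0.45.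

B: And the bond between C7 and N4, drawn double on one side and triple on the other?

A: The calculation finds C7-N4 with a bond order of 2.14.

B: The distances?

A: The optimised geometry has lengths of 1.73 Å for C5-O9 and 1.69 Å for C5-C7 and 1.98 Å for O9-N4.

B: You want to carry O9, C5, C7 and N4 into the next entry. What is a label worth there?

A: That needs saying in full.

An atom keeps its label through the whole chain. Among like atoms of a molecule, which one carries a label on is our convention, no finding.

B: Go on, then. The reactant side of the second step is the pair just drawn.

A: In step 2 N4-C5 and C7-O9 form and C5-O9 breaks. The reacting atoms form a ring of four atoms at this saddle point too: N4, C5, O9 and C7. In the reactants O9 is the hydroxyl oxygen on C5, and N4 has C7 as its only neighbour. In the product O9 is bonded to C7 and N4 to C5.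

B: What does that give?

A: One molecule, `C/C(O)=N/C(N)=O`, with labels `C/[C:7](=[N:4]/[C:5](N)=O)[OH:9]`. C7 bears the methyl group and the hydroxyl group of O9 and is drawn with a double bond to N4. N4 bears C5, which has its amino group and its carbonyl oxygen.

B: The triple bond of the nitrile is drawn double in the product. What is its bond order at the saddle point?

A: The saddle point has C7-N4 with a bond order of 2.30 at the saddle point of step 2. The three bonds that form or break show N4-C5 with a bond order of 0.39, C7-O9 with a bond order of 0.48 and C5-O9 with a bond order of 0.46. The geometry there has lengths of 1.91 Å for N4-C5 and 1.76 Å for C7-O9 and 1.79 Å for C5-O9.

B: And the two ends of the chain side by side?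

A: Here is the whole list.

From the first structure to the last, by the labels: N4-C5 and C7-O9 are there at the end and were not at the start; C5-C7 and O9-N4 were there at the start and are not at the end; C5-O9 forms and breaks again on the way.

B: Is there a road between these two structures on which the molecule stays whole? Would a molecule of the first structure ever meet these saddle points?

A: Both stay questions. What we have is three still pictures for each step.

B: Then the energies. What are they, and whose?

A: The convention comes before any number.

A barrier counts from the side before its step, each molecule optimised on its own, and stands, like every energy here, at B3LYP-D3/TZVP in the gas phase; all are electronic energies, without zero-point or thermal corrections.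

The energies are the RGD1 data set's own, at B3LYP-D3/TZVP; the set tied each saddle point to its reaction by a trained classifier and reports no path followed from any of them at a DFT level; bond orders and charges are ours, at B3LYP-D3(BJ)/def2-SVP on its geometries.

B: And the joining itself?

A: That is our own doing.

This chain is our joining of separate entries of the data set: one entry's product side is the next entry's reactant side, and its energies in the two entries agree within 0.05 kcal/mol. Whether a molecule would take this road is not something that the numbers say.

Step by step, in kcal/mol from the starting molecule, a minus sign for below: barrier 53.4, saddle point 53.4, products -28.9; barrier 55.5, saddle point 26.6, product -50.3.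

B: What may be said of these numbers?

A: One group of statements concerns the two barriers and the end of the chain. Step 2's barrier, 55.5 kcal/mol, is the largest, but step 1's, 53.4 kcal/mol, lies within 3.0 kcal/mol of it: no step of this chain is called the slowest. The end of this chain lies 50.3 kcal/mol below the starting molecule.

B: The other group concerns the heights within the chain and the rises between them.

A: The saddle point of step 2 lies 26.6 kcal/mol above the starting molecule: the products of step 1 lie 28.9 kcal/mol below the starting molecule, and step 2's barrier of 55.5 kcal/mol comes on top of that. The saddle point of step 1, 53.4 kcal/mol above the starting molecule, is the highest point of this chain. The largest rise of this chain, 55.5 kcal/mol, runs from the products of step 1 to the saddle point of step 2.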